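Five atoms make up the ring in which the bonds change, and the reaction as drawn names them: `c1csc([C:9]#[N+:4][O-:3])c1.CS[C:2](C)=[CH2:1]>>CS[C@@:2]1(C)[C:9](c2cccs2)=[N:4][O:3][CH2:1]1`.

As drawn, from left to right, this step is a 1,3-dipolar cycloaddition of a nitrile oxide to an alkene.

C9 carries the thiophene ring and is joined to N4, which is joined to O3. C2 carries a methyl group and a methylthio group, and C1 is the methylene end of the alkene. Two bonds form, C9-C2 and O3-C1, and the five atoms close into a ring. C2-C1 drops to a single bond. C9-N4, drawn triple among the reactants, is drawn double in the product.

How high is the saddle point on this path? A height needs a convention: here the level is ωB97M-V/def2-TZVP//B3LYP-D3(BJ)/def2-SVP in the gas phase, energies are told in electronic energy and a barrier is measured from the separated molecules, save where something else is named. The calculation finds a barrier that comes to 16.8 kcal/mol in electronic energy above the separated molecules at ωB97M-V/def2-TZVP//B3LYP-D3(BJ)/def2-SVP in the gas phase.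

What does zero-point energy do to that number? At B3LYP-D3(BJ)/def2-SVP in the gas phase, electronic energy with zero-point energy in place of electronic energy moves the barrier, counted from the separated molecules, by 0.7 kcal/mol: the two values count as about the same. The step carries a barrier that comes to 17.5 kcal/mol in electronic energy with zero-point energy above the separated molecules at ωB97M-V/def2-TZVP//B3LYP-D3(BJ)/def2-SVP in the gas phase.

And enthalpy? At B3LYP-D3(BJ)/def2-SVP in the gas phase, enthalpy in place of electronic energy moves the barrier, counted from the separated molecules, by 0.3 kcal/mol: the two values count as about the same. For this kind of energy the step shows a barrier that comes to 17.1 kcal/mol in enthalpy above the separated molecules at ωB97M-V/def2-TZVP//B3LYP-D3(BJ)/def2-SVP in the gas phase.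

The next question concerns free energy. The free energy of activation is the difference in Gibbs energy between the transition state and the reactants in their standard state, the quantity that enters the rate constant in transition state theory. At B3LYP-D3(BJ)/def2-SVP in the gas phase, free energy (harmonic, 1 atm) in place of electronic energy raises the barrier, counted from the separated molecules, by 13.8 kcal/mol. Computed in this way, the step has a barrier that comes to 30.6 kcal/mol in free energy (harmonic, 1 atm) above the separated molecules at ωB97M-V/def2-TZVP//B3LYP-D3(BJ)/def2-SVP in the gas phase.

What happens when the low modes are treated differently? The step now has a barrier that comes to 31.4 kcal/mol in free energy (low modes after Grimme, 1 atm) above the separated molecules at ωB97M-V/def2-TZVP//B3LYP-D3(BJ)/def2-SVP in the gas phase.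

One choice remains, the standard state. With harmonic modes, the calculation yields a barrier that comes to 28.7 kcal/mol in free energy (harmonic, 1 M) above the separated molecules at ωB97M-V/def2-TZVP//B3LYP-D3(BJ)/def2-SVP in the gas phase. With the low modes treated after Grimme, the step has a barrier that comes to 29.5 kcal/mol in free energy (low modes after Grimme, 1 M) above the separated molecules at ωB97M-V/def2-TZVP//B3LYP-D3(BJ)/def2-SVP in the gas phase.

Where does the step lead, with C9-C2 and O3-C1 in place in `CS[C@]1(C)CON=C1c1cccs1`?

The path shows a reaction energy that comes to -32.1 kcal/mol in electronic energy between the minima at the two ends of the path at B3LYP-D3(BJ)/def2-SVP in the gas phase.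

The step has a reaction energy that comes to -40.7 kcal/mol in electronic energy between the minima at the two ends of the path at ωB97M-V/def2-TZVP//B3LYP-D3(BJ)/def2-SVP in the gas phase.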